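Start with the bond to be made and the bond to be broken, and read them off the labels in `COc1ccccc1[C:2]1=[CH:5][CH:8]=[CH:9][C@H:7]1[SiH3:4]>>COc1ccccc1[C:2]1=[CH:7][C@H:9]([SiH3:4])[CH:8]=[CH:5]1`. As drawn, from left to right, this step is a [1,5]-sigmatropic shift of a silyl group around a cyclopentadiene ring. Si4-C9 forms and Si4-C7 breaks.

What is the reactant? It is a cyclopentadiene, a five-membered carbon ring built from C2, C5, C8, C9 and C7. Two double bonds stand in that ring as drawn: C5-C2 and C9-C8. The single bond C8-C5 links them. C7 is the one ring carbon with four single bonds: it bears the silyl group, through Si4, and one hydrogen, and it is a stereocentre. What sits on the other ring atoms? C2 carries a phenyl ring with a methoxy group on the position next to its link to C2. C5, C8 and C9 each bear one hydrogen.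

Where does silicon arrive? C9 is bonded directly to C7, and the ring bond between these two atoms is single on both sides of the arrow. Silicon therefore passes from one ring carbon to its neighbour, and Si4 keeps its three hydrogens.

What must the rest of the ring do? C7-C2 rises to a double bond, and C8-C5 rises to a double bond. C9-C8 drops to a single bond, and C5-C2 drops to a single bond.

You arrive at `COc1ccccc1[C:2]1=[CH:7][C@H:9]([SiH3:4])[CH:8]=[CH:5]1`, a cyclopentadiene with new double bonds at C7-C2 and C8-C5. C9 now bears the silyl group and one hydrogen and is the stereocentre, and C7 bears one hydrogen alone.

Both barriers are electronic energies in the gas phase, counted from the reactant at its lowest located minimum, on geometries from B3LYP-D3(BJ)/def2-SVP. 11.6 kcal/mol at M06-2X/def2-TZVP, 12.6 kcal/mol at ωB97M-V/def2-TZVP: this step's barrier moves by +1.0 kcal/mol between the two. In its class, 212 steps computed alike, the same change comes to +1.0 kcal/mol in the median and to between +0.7 kcal/mol and +1.1 kcal/mol in eight of ten: this step lies inside that span. A next step of this class computed alike: its barrier at M06-2X/def2-TZVP plus the class's median, give or take 0.3 kcal/mol, is what to expect at ωB97M-V/def2-TZVP: it held in eight of ten or more of these steps. Tried on this step: 12.6 kcal/mol expected, 12.6 kcal/mol found at ωB97M-V/def2-TZVP: off by 0.0 kcal/mol, inside the allowance.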